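Question: for the step `C[C:9]1=[C:3](C)C[N:8]=[C:1](N)N1>>C[C:9]12N[C:1]1(N)[N:8]1C[C:3]12C`, what would one forecast from the structures alone for the barrier, for the lengths of the two forming bonds at the transition state and for the position of that transition state, and what does the calculation give?

The forecaster thought at once of a six-membered ring that would be forced to take two new bonds across itself. The structures as drawn give the frame. In the reactant `C[C:3]1=[C:9](C)N[C:1](N)=[N:8]C1` C9 and C1 are linked through the ring nitrogen that bears hydrogen, and C3 and N8 are linked through the ring methylene. C1-C9 forms and C3-N8 forms, so each new bond closes a three-membered ring. The four reacting atoms C1, C9, C3 and N8 make up a four-membered ring in the product `C[C:3]12C[N:8]1[C:1]1(N)N[C:9]21C`. C9-C3 drops to a single bond, and C1-N8 drops to a single bond.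

The forecaster reasoned that this would be a thermal addition of two double bonds to each other, forbidden by orbital symmetry. It reasoned that the two double bonds would have to bend sharply toward one another inside the same ring. The forecaster argued that the substituents would offer no help. It thought that the amino group on C1 would give up its delocalization with the amidine, and that the ring nitrogen bearing hydrogen would give up its conjugation too. The forecaster concluded that the step would cost a great deal of energy, and that the transition state should therefore look like the cage product, with both forming bonds already drawn in. On these arguments it expected a very high barrier. It guessed that the carbon-carbon bond would be slightly longer than the carbon-nitrogen bond at the transition state, and it reasoned that the amidine carbon would be the better electrophile toward the alkene terminus.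

Now the calculation, geometry before energy. The saddle point shows 1.93 Å for C1-C9 and 1.52 Å for C3-N8 at the transition state. At the far end the calculation gives C1-C9 measuring 1.48 Å at the product end of the path and C3-N8 measuring 1.50 Å. For what comes next, by bond order is meant the Wiberg bond order in the IAO basis, by charge the IAO charge, at B3LYP-D3(BJ)/def2-SVP. On how far each bond has come, C3-N8 has made 92% of its change in bond order at the transition state, while C1-C9 has made 50% of its change in bond order. As for the sequence, along the path C3-N8 changes before C1-C9, and the path runs in one stage. The charges at the alkene carbons tell where the electrons go: the calculation gives a charge of 0.09 e on C9 at the reactant end of the path and a charge of -0.20 e on C9 at the transition state. For its neighbour it gives a charge of -0.06 e on C3 at the reactant end of the path and a charge of 0.15 e on C3 at the transition state.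

The energies need a convention: the level is M06-2X/def2-TZVP//B3LYP-D3(BJ)/def2-SVP in the gas phase and the energies are given in electronic energy, unless something else is named; a barrier is counted from the minimum at the reactant end of the path. The calculation gives a reaction energy of 75.8 kcal/mol in electronic energy between the minima at the two ends of the path at M06-2X/def2-TZVP//B3LYP-D3(BJ)/def2-SVP in the gas phase. The climb to the saddle point comes out as a barrier of 101.3 kcal/mol in electronic energy above the minimum at the reactant end of the path at M06-2X/def2-TZVP//B3LYP-D3(BJ)/def2-SVP in the gas phase.

The verdicts come item by item. On the height of the climb, the blind forecast of 74.0 kcal/mol for the barrier in electronic energy above the minimum at the reactant end of the path at M06-2X/def2-TZVP//B3LYP-D3(BJ)/def2-SVP in the gas phase came out 27.3 kcal/mol too low. On the carbon-carbon distance, the blind forecast of 2.05 Å for C1-C9 at the transition state came out 0.12 Å too long, which counts as a hit. On the carbon-nitrogen distance, the forecast of 1.95 Å for C3-N8 came out 0.43 Å too long. On the place of the saddle point along the path, the blind forecast that the transition state would be late holds: the transition state is late.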